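`FC(F)[C:3]([O:5][CH2:1][CH:2]=[CH2:4])=[CH2:6]`

Two bonds carry this step: C6-C4 forms and O5-C1 breaks. The starting molecule is `FC(F)[C:3]([O:5][CH2:1][CH:2]=[CH2:4])=[CH2:6]`, in which O5 links the allyl carbon C1 to C3, the carbon that bears the difluoromethyl group and the methylene end C6. The product is `FC(F)[C:3](=[O:5])[CH2:6][CH2:4][CH:2]=[CH2:1]`.

What happens to the bonds in between? As drawn, C3-O5 rises to a double bond and C1-C2 rises to a double bond. C6-C3 drops to a single bond and C2-C4 drops to a single bond. The six labelled atoms are thus all involved, and no atom outside them changes its neighbours.

What shape does the saddle point take? In the optimised structure the reacting atoms form a ring of six atoms, and that ring is a boat. This saddle point and the minima on both sides of it were optimised at B3LYP-D3(BJ)/def2-SVP; every other level enters as a single point on those structures.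

How high is the barrier, and how does its value depend on the level named with it? A convention comes ahead of any energy: the level is B3LYP-D3(BJ)/def2-SVP in the gas phase and the energies are given in electronic energy, unless something else is named; a barrier is counted from the reactant at its lowest located minimum.

What does a change of level do when the name keeps its first part and gives up the dispersion term and the basis set? For this saddle point, going from B3LYP-D3(BJ)/def2-SVP to B3LYP/6-31G(d)//B3LYP-D3(BJ)/def2-SVP, in electronic energy in the gas phase, raises the barrier, counted from the reactant at its lowest located minimum, by 2.0 kcal/mol.

And what does the level with the other name and the triple-zeta basis set do? Here going from B3LYP-D3(BJ)/def2-SVP to PBE0-D3(BJ)/def2-TZVP//B3LYP-D3(BJ)/def2-SVP, in electronic energy in the gas phase, raises the barrier, counted from the reactant at its lowest located minimum, by 3.0 kcal/mol.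

Which barriers stand behind these shifts? In the order of levels just taken, keeping the structures of the saddle point and of the minima on both sides as B3LYP-D3(BJ)/def2-SVP gave them, the barrier in electronic energy above the reactant at its lowest located minimum in the gas phase is 27.7 kcal/mol at B3LYP-D3(BJ)/def2-SVP, 29.8 kcal/mol at B3LYP/6-31G(d) and 30.7 kcal/mol at PBE0-D3(BJ)/def2-TZVP.

How do the two sides of the step compare in energy at the geometry's own level? The calculation yields a reaction energy in electronic energy between the separate, relaxed molecules of the two sides at B3LYP-D3(BJ)/def2-SVP in the gas phase that comes to -18.4 kcal/mol.

What is the same quantity at the second level? The single points give a reaction energy in electronic energy between the separate, relaxed molecules of the two sides at B3LYP/6-31G(d)//B3LYP-D3(BJ)/def2-SVP in the gas phase that comes to -18.0 kcal/mol.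

And at the third? For it the computed result is a reaction energy in electronic energy between the separate, relaxed molecules of the two sides at PBE0-D3(BJ)/def2-TZVP//B3LYP-D3(BJ)/def2-SVP in the gas phase that comes to -18.2 kcal/mol.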